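Start at the reactant end of the path, where a diazo compound and an alkyne stand as two separate partners. The reaction as drawn is `CN(C)C(=O)[CH:4]=[N+:9]=[N-:1].FC(F)(F)OC[C:7]#[CH:5]>>CN(C)C(=O)[C@H:4]1[N:9]=[N:1][C:7](COC(F)(F)F)=[CH:5]1`. As drawn, from left to right, this step is a 1,3-dipolar cycloaddition of a diazo compound to an alkyne.

In the diazo compound the chain of atoms runs C4, N9, N1. C4 carries one hydrogen and the dimethylamide group, N9 bears the formal positive charge, and the terminal N1 bears the formal negative charge. In the alkyne, C5 is the terminal carbon with its hydrogen, and C7 carries the methylene group, whose oxygen bears the trifluoromethyl group.

In the drawn product C4 is joined to C5 and N1 is joined to C7, so two bonds form and a ring of five atoms closes, holding C4, N9, N1, C7 and C5. C4-N9 is drawn double in the diazo compound and single in the ring. C5-C7 is drawn triple in the alkyne and double in the ring. N9-N1 is drawn double on both sides. In the ring C4 has four neighbours: its hydrogen, the carbonyl carbon of the dimethylamide group, N9 and C5. C5 keeps its hydrogen, and C7 keeps its side chain.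

The drawing leaves the distances and energies along the way open. The level is B3LYP-D3(BJ)/def2-SVP in the gas phase, the energies are given in electronic energy and a barrier is counted from the complex of the two partners, unless something else is named. By bond order is meant the Wiberg bond order in the IAO basis.

Take the two pairs of atoms that have to meet, C4 with C5 and N1 with C7. How far apart do they stand near the opening of the stretch in which the bonds change, and at what energy? The point at 3% of the stretch of the path in which the bonds change has an electronic energy at B3LYP-D3(BJ)/def2-SVP in the gas phase of 11.0 kcal/mol above the complex of the two partners, with 2.55 Å for C4-C5 (bond order 0.08), 2.64 Å for N1-C7 (0.05).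

Where does the transition state lie? The transition state lies at 31% of the stretch of the path in which the bonds change. Judged by how far the bond changes have come at the transition state, 26% on average (under 40% early, over 60% late), the transition state is early; the per cent of the stretch says where it lies on the way, which is another measure.

How high does it stand? In the calculation this is a 17.5 kcal/mol barrier at B3LYP-D3(BJ)/def2-SVP in the gas phase, in electronic energy, above the complex of the two partners, and beside it stands a 19.0 kcal/mol barrier at ωB97M-V/def2-TZVP//B3LYP-D3(BJ)/def2-SVP in the gas phase, in electronic energy, above the complex of the two partners. The path has a single stage.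

What do C4-C5 and N1-C7 measure on the other side of the transition state? The point at 76% of the stretch of the path in which the bonds change has an electronic energy at B3LYP-D3(BJ)/def2-SVP in the gas phase of 14.6 kcal/mol below the complex of the two partners, with 1.61 Å for C4-C5 (bond order 0.94), 1.89 Å for N1-C7 (0.75). From the point at 76% of that stretch the energy has 31.8 kcal/mol yet to fall to the minimum at the product end of the path. The calculation gives a -46.4 kcal/mol reaction energy at B3LYP-D3(BJ)/def2-SVP in the gas phase, in electronic energy, between the minima at the two ends of the path.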